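The bonds to make and to break stand in `CCC[C:6](/[CH:9]=[N:4]/C)=[N+:5]=[N-:1]>>CCC[c:6]1[cH:9][n:4](C)[n:1][n:5]1`: N4-N1 is the one new bond, and none is lost outright. N4-C9, C9-C6, C6-N5 and N5-N1 all stay in place, and what changes in them is their order. The product carries a five-membered ring, with the propyl chain on one carbon and the methyl group on one nitrogen.

The step drawn here, read from left to right, is a ring closure of an alpha-diazoimine to a 1,2,3-triazole.

How high is the barrier of this closure? Once we have a number on the board, what becomes of it when we change the kind of energy, or the method on the same geometries? And where does the step end? To write any number at all, we need a convention. Unless something else is named, an energy here is an electronic energy at ωB97M-V/def2-TZVP on geometries from B3LYP-D3(BJ)/def2-SVP in the gas phase, and a barrier is counted from the reactant at its lowest located minimum. For our closure the calculation gives a barrier of 10.9 kcal/mol in electronic energy above the reactant at its lowest located minimum at ωB97M-V/def2-TZVP//B3LYP-D3(BJ)/def2-SVP in the gas phase.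

That is the bare electronic energy, our starting line. Now we let the molecule vibrate, and we begin with the zero-point energy. Our entry on the board becomes a barrier of 10.5 kcal/mol in electronic energy with zero-point energy above the reactant at its lowest located minimum at ωB97M-V/def2-TZVP//B3LYP-D3(BJ)/def2-SVP in the gas phase. The thermal terms come next, which takes us to the enthalpy. Here we write a barrier of 10.0 kcal/mol in enthalpy above the reactant at its lowest located minimum at ωB97M-V/def2-TZVP//B3LYP-D3(BJ)/def2-SVP in the gas phase. One more move brings us to the free energy. We now have a barrier of 10.7 kcal/mol in free energy (harmonic, 1 atm) above the reactant at its lowest located minimum at ωB97M-V/def2-TZVP//B3LYP-D3(BJ)/def2-SVP in the gas phase.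

The treatment of low modes after Grimme gives each vibration an entropy between that of a harmonic oscillator and that of a free rotor, the softer the vibration the closer to the rotor, while zero-point energy and enthalpy stay harmonic. With this treatment we arrive at a barrier of 10.9 kcal/mol in free energy (low modes after Grimme, 1 atm) above the reactant at its lowest located minimum at ωB97M-V/def2-TZVP//B3LYP-D3(BJ)/def2-SVP in the gas phase. The last change on this road is the standard state, for both of our free energies. We write a barrier of 10.7 kcal/mol in free energy (harmonic, 1 M) above the reactant at its lowest located minimum at ωB97M-V/def2-TZVP//B3LYP-D3(BJ)/def2-SVP in the gas phase, and beside it a barrier of 10.9 kcal/mol in free energy (low modes after Grimme, 1 M) above the reactant at its lowest located minimum at ωB97M-V/def2-TZVP//B3LYP-D3(BJ)/def2-SVP in the gas phase.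

Now we hold the structures still and change the method. Keeping the structures of the saddle point and of the minima on both sides as B3LYP-D3(BJ)/def2-SVP gave them, the barrier in electronic energy above the reactant at its lowest located minimum in the gas phase is 10.2 kcal/mol at B3LYP-D3(BJ)/def2-SVP, 9.8 kcal/mol at B3LYP/6-31G(d), 10.9 kcal/mol at B3LYP-D3(BJ)/def2-TZVP, 12.7 kcal/mol at M06-2X/6-31G(d) and 10.9 kcal/mol at ωB97M-V/def2-TZVP. Taking the methods one at a time, going from B3LYP-D3(BJ)/def2-SVP to B3LYP/6-31G(d)//B3LYP-D3(BJ)/def2-SVP, in electronic energy in the gas phase, moves the barrier, counted from the reactant at its lowest located minimum, by 0.4 kcal/mol, which counts as about the same. Next, going from B3LYP-D3(BJ)/def2-SVP to B3LYP-D3(BJ)/def2-TZVP//B3LYP-D3(BJ)/def2-SVP, in electronic energy in the gas phase, moves the barrier, counted from the reactant at its lowest located minimum, by 0.7 kcal/mol, which counts as about the same. And going from B3LYP-D3(BJ)/def2-SVP to M06-2X/6-31G(d)//B3LYP-D3(BJ)/def2-SVP, in electronic energy in the gas phase, raises the barrier, counted from the reactant at its lowest located minimum, by 2.4 kcal/mol.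

That leaves the far end of the path, the triazole `CCCc1cn(C)nn1`. The closure comes out with a -24.4 kcal/mol reaction energy in electronic energy between the minima at the two ends of the path at B3LYP-D3(BJ)/def2-SVP in the gas phase. Beside it we write a -28.7 kcal/mol reaction energy in electronic energy between the minima at the two ends of the path at ωB97M-V/def2-TZVP//B3LYP-D3(BJ)/def2-SVP in the gas phase.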